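A: Start from the reactant as drawn, `CC(C)(C)[C:8]12O[N:1]1[C:4](C)=[CH:6]2`. C8 carries the tert-butyl group and is bonded to the ring oxygen, to N1 and to C6. C4 carries a methyl group, is bonded to N1 and is drawn with a double bond to C6, which holds a hydrogen.

B: So C8, the oxygen and N1 make a three-membered ring, and N1, C4, C6 and C8 a four-membered one, sharing the C8-N1 edge.

A: Yes. The product is `CC(C)(C)[c:8]1o[n:1][c:4](C)[cH:6]1`, a single five-membered ring with the same substituents on the same atoms. C8-N1 breaks. The oxygen keeps both of its neighbours.

B: What remains open is the height of the saddle point for that ring opening, and how the number depends on the level chosen. Where do the geometries come from?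

A: The saddle point and the minima on both sides were optimised at B3LYP-D3(BJ)/def2-SVP; every other level is a single point on those structures. As a convention, unless something else is named, an energy here is an electronic energy at B3LYP-D3(BJ)/def2-SVP in the gas phase, and a barrier is counted from the minimum at the reactant end of the path.

B: Then the geometry's own level to begin with. How high is the climb?

A: For the opening of C8-N1 the calculation finds a 23.9 kcal/mol barrier in electronic energy above the minimum at the reactant end of the path at B3LYP-D3(BJ)/def2-SVP in the gas phase.

B: And between the two minima?

A: The same optimisations yield a reaction energy of -72.0 kcal/mol in electronic energy between the minima at the two ends of the path at B3LYP-D3(BJ)/def2-SVP in the gas phase.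

B: Now the level without the dispersion term, same basis set.

A: There the step has a 24.3 kcal/mol barrier in electronic energy above the minimum at the reactant end of the path at B3LYP/def2-SVP//B3LYP-D3(BJ)/def2-SVP in the gas phase, beside a reaction energy of -71.9 kcal/mol in electronic energy between the minima at the two ends of the path at B3LYP/def2-SVP//B3LYP-D3(BJ)/def2-SVP in the gas phase. As for the shift, going from B3LYP-D3(BJ)/def2-SVP to B3LYP/def2-SVP//B3LYP-D3(BJ)/def2-SVP, in electronic energy in the gas phase, moves the barrier, counted from the minimum at the reactant end of the path, by 0.4 kcal/mol, which counts as about the same.

B: And the remaining level, which differs in basis set as well?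

A: Its single points come to a 24.9 kcal/mol barrier in electronic energy above the minimum at the reactant end of the path at ωB97M-V/def2-TZVP//B3LYP-D3(BJ)/def2-SVP in the gas phase, with a reaction energy of -67.3 kcal/mol in electronic energy between the minima at the two ends of the path at ωB97M-V/def2-TZVP//B3LYP-D3(BJ)/def2-SVP in the gas phase.

B: How does that barrier stand against the geometry's own level?

A: Here going from B3LYP-D3(BJ)/def2-SVP to ωB97M-V/def2-TZVP//B3LYP-D3(BJ)/def2-SVP, in electronic energy in the gas phase, moves the barrier, counted from the minimum at the reactant end of the path, by 1.0 kcal/mol, which counts as about the same.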